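How high is the barrier of the step `CC(=O)[N-:5]/[N+:9](C)=[N:2]/C.C[C:7]#[CH:3]>>CC(=O)[N:5]1[N:9](C)[N:2](C)[CH:3]=[C:7]1C`, and what does its transition state look like?

The forecaster pictured a three-nitrogen dipole with its central atom already bent, and it reasoned that such a dipole should cost less to distort than a linear one. The forecaster argued that the acetyl group on N5 would pull electron density toward the carbonyl and damp that terminus. That effect should push the barrier up a little. The forecaster expected the methyl group on C7 to make that carbon less electrophilic and less accessible, though the first is probably mistaken, as the methyl group pushes the π electrons toward C3 and leaves C7 the more electrophilic end. It judged the alkyne to be only mildly activated. It concluded that the barrier should come from a balance of these effects. For the two new contacts, the forecaster reasoned that C3 would be the more accessible and, on the same probably mistaken view of the polarity, more electrophilic carbon and that N2 would be unencumbered. The N2-C3 contact should therefore be the shorter one, and the N5-C7 contact should stay longer, with both of its atoms loaded by substituents. The forecaster concluded that the transition state would be early, with both contacts still long and the triple bond only beginning to bend.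

The step drawn here, read from left to right, is a 1,3-dipolar cycloaddition of an azimine to an alkyne.

Partner A is `C/[N:2]=[N+:9](\C)[N-:5]C(C)=O`, which bears N2, N5 and N9, and partner B is `[CH:3]#[C:7]C`, which bears C3 and C7. Reading the drawing atom by atom, N5 carries the acetyl group and the formal negative charge, N9 carries a methyl group and the formal positive charge, and N2 carries the other methyl group and its double bond to N9. On the alkyne, C3 is the terminal carbon with its hydrogen and C7 carries the methyl group. Two bonds form, N2-C3 and N5-C7, and they close a five-membered ring of N5, N9, N2, C3 and C7. In that ring N2-N9 drops to a single bond, and C3-C7 ends as the ring double bond. Along the path the bonds change in one stage.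

The geometry of the saddle point comes next. The optimised structure has N2-C3 at 2.09 Å at the transition state. The forecast of 2.18 Å for N2-C3 was 0.09 Å too long, which counts as a hit. The other new bond stands at N5-C7 at 2.28 Å. The forecast of 2.35 Å for N5-C7 was 0.07 Å too long, which counts as a hit. For comparison, the finished ring has N2-C3 at 1.41 Å at the product end of the path and N5-C7 at 1.45 Å.

To follow the bonds along the path, by bond order is meant the Wiberg bond order in the IAO basis, by charge the IAO charge, at B3LYP-D3(BJ)/def2-SVP. The saddle point holds N2-C3 with a bond order of 0.36 at the transition state and N5-C7 with a bond order of 0.25. The old framework shows N2-N9 with a bond order of 1.32, C3-C7 with a bond order of 2.48 and N9-N5 with a bond order of 1.25. N2-C3 stands at 33% of its change in bond order, and N5-C7 stands at 26% of its change in bond order. On average the two forming bonds stand at 29% of their change in bond order. As for the look of the transition state, the blind forecast that the transition state would be early holds: this is an early transition state.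

Turning to the energies, barriers are counted from the separated molecules; unless something else is named they are given in electronic energy with zero-point energy, in the gas phase, at ωB97M-V/def2-TZVP//B3LYP-D3(BJ)/def2-SVP. The climb can be taken apart into the cost of distorting each partner and the interaction between the distorted partners. The 12.0 kcal/mol of electronic energy to distort partner A, the 9.4 kcal/mol of electronic energy to distort partner B and the electronic interaction energy of -15.8 kcal/mol between them add up to the barrier of 5.6 kcal/mol in electronic energy above the separated molecules at B3LYP-D3(BJ)/def2-SVP in the gas phase.

Which pair of frontier orbitals lies closer in energy? Partner A has the HOMO of partner A at -6.4 eV at B3LYP-D3(BJ)/def2-SVP and the LUMO of partner A at -1.7 eV at B3LYP-D3(BJ)/def2-SVP. Partner B has the HOMO of partner B at -7.3 eV at B3LYP-D3(BJ)/def2-SVP and the LUMO of partner B at 1.3 eV at B3LYP-D3(BJ)/def2-SVP. The gap from the HOMO of partner A to the LUMO of partner B at B3LYP-D3(BJ)/def2-SVP, 7.7 eV, is larger than the gap from the HOMO of partner B to the LUMO of partner A at B3LYP-D3(BJ)/def2-SVP, 5.6 eV. How much charge moves between the partners at the saddle point? Partner A has taken up 0.03 e of charge at the transition state, and partner B has given up 0.03 e of charge at the transition state.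

Across the whole step the calculation has a reaction energy in electronic energy with zero-point energy between the separate, relaxed molecules of the two sides at ωB97M-V/def2-TZVP//B3LYP-D3(BJ)/def2-SVP in the gas phase that comes to -59.5 kcal/mol. For the barrier itself, the barrier in electronic energy with zero-point energy above the separated molecules in the gas phase, always with the saddle point and the minima on both sides as optimised at B3LYP-D3(BJ)/def2-SVP, comes to 7.0 kcal/mol at B3LYP-D3(BJ)/def2-SVP, 6.4 kcal/mol at B3LYP-D3(BJ)/6-31G(d), 11.1 kcal/mol at PBE0-D3(BJ)/def2-TZVP, 15.4 kcal/mol at ωB97X-D/def2-TZVP and 13.3 kcal/mol at ωB97M-V/def2-TZVP. The blind forecast of 15.0 kcal/mol for the barrier in electronic energy with zero-point energy above the separated molecules at ωB97M-V/def2-TZVP//B3LYP-D3(BJ)/def2-SVP in the gas phase was 1.7 kcal/mol too high, which counts as a hit.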